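Look first at what sits on the reacting atoms in `C1C[N+:1]([O-:8])=[CH:3]C1.FC[C:2]#[CH:6]>>FC[C:2]1=[CH:6][C@H:3]2CCC[N:1]2[O:8]1`. On the left is a five-membered ring whose nitrogen N1 carries a positive charge and bears the oxygen O8, which carries a negative charge. N1 is double-bonded to C3, and C3 holds one hydrogen and a ring methylene. The partner is a terminal alkyne: C6 holds a hydrogen and C2 holds the fluoromethyl group.

The step drawn here, read from left to right, is a 1,3-dipolar cycloaddition of a nitrone to an alkyne. C3-C6 forms and O8-C2 forms, so a second five-membered ring closes through N1, O8, C2, C6 and C3. C3-N1 drops to a single bond, and the triple bond C6-C2 ends up as a double bond in the new ring. C3 becomes a stereocentre.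

From these structures the forecaster reasoned that the ring-locked nitrone should be a fairly good dipole. It reasoned that the fluoromethyl group should lower the acceptor orbital of the alkyne a little. It judged that the alkyne carried no strong activating group. It concluded that the barrier should come out a bit under that of an unactivated alkyne. For the end of the path, the forecaster reasoned that two pi bonds would give way to two new single bonds. It reasoned that a double bond would stay in the new ring, and it expected a downhill step.

The barrier of one saddle point can be quoted as several numbers, so the convention comes now. Unless the sentence names something else, read every energy as electronic energy at ωB97M-V/def2-TZVP on geometries from B3LYP-D3(BJ)/def2-SVP in the gas phase and every barrier as measured from the separated molecules. For this step the calculation finds a barrier that comes to 8.9 kcal/mol above the separated molecules, in electronic energy at ωB97M-V/def2-TZVP//B3LYP-D3(BJ)/def2-SVP in the gas phase. The blind forecast of 15.5 kcal/mol for the barrier in electronic energy above the separated molecules at ωB97M-V/def2-TZVP//B3LYP-D3(BJ)/def2-SVP in the gas phase proved 6.6 kcal/mol too high.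

That number comes from one method, and the same structures can be recalculated with others. Across five methods, keeping the structures of the saddle point and of the minima on both sides as B3LYP-D3(BJ)/def2-SVP gave them, the barrier in electronic energy above the separated molecules in the gas phase is 4.3 kcal/mol at B3LYP-D3(BJ)/def2-SVP, 3.7 kcal/mol at B3LYP-D3(BJ)/6-31G(d), 2.7 kcal/mol at PBE0-D3(BJ)/def2-SVP, 9.6 kcal/mol at ωB97X-D/6-311+G(d,p) and 8.9 kcal/mol at ωB97M-V/def2-TZVP. Each of the others can be set against the method that made the geometry. Staying with the same functional, going from B3LYP-D3(BJ)/def2-SVP to B3LYP-D3(BJ)/6-31G(d)//B3LYP-D3(BJ)/def2-SVP, in electronic energy in the gas phase, moves the barrier, counted from the separated molecules, by 0.6 kcal/mol: the two values count as about the same. Changing the functional on the same basis set, going from B3LYP-D3(BJ)/def2-SVP to PBE0-D3(BJ)/def2-SVP//B3LYP-D3(BJ)/def2-SVP, in electronic energy in the gas phase, lowers the barrier, counted from the separated molecules, by 1.6 kcal/mol. Changing both functional and basis set, going from B3LYP-D3(BJ)/def2-SVP to ωB97X-D/6-311+G(d,p)//B3LYP-D3(BJ)/def2-SVP, in electronic energy in the gas phase, raises the barrier, counted from the separated molecules, by 5.3 kcal/mol.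

Solvent comes last. With the first solvent, at B3LYP-D3(BJ)/def2-SVP, in electronic energy, a conductor-like polarizable continuum model of acetonitrile in place of the gas phase raises the barrier, counted from the separated molecules, by 4.0 kcal/mol, and at B3LYP-D3(BJ)/def2-SVP, in electronic energy, the SMD (solvation model based on density) continuum model of acetonitrile in place of the gas phase raises the barrier, counted from the separated molecules, by 3.2 kcal/mol. With the second solvent, at B3LYP-D3(BJ)/def2-SVP, in electronic energy, a conductor-like polarizable continuum model of toluene in place of the gas phase raises the barrier, counted from the separated molecules, by 2.2 kcal/mol, and at B3LYP-D3(BJ)/def2-SVP, in electronic energy, the SMD (solvation model based on density) continuum model of toluene in place of the gas phase raises the barrier, counted from the separated molecules, by 2.0 kcal/mol.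

Now for where the step leads. The step shows a reaction energy of -42.8 kcal/mol between the minima at the two ends of the path, in electronic energy at B3LYP-D3(BJ)/def2-SVP in the gas phase. It also shows a reaction energy of -45.4 kcal/mol between the minima at the two ends of the path, in electronic energy at ωB97M-V/def2-TZVP//B3LYP-D3(BJ)/def2-SVP in the gas phase. The calculation adds a reaction energy of -52.5 kcal/mol between the separate, relaxed molecules of the two sides, in electronic energy at ωB97M-V/def2-TZVP//B3LYP-D3(BJ)/def2-SVP in the gas phase. The blind forecast of -43.0 kcal/mol for the reaction energy in electronic energy between the separate, relaxed molecules of the two sides at ωB97M-V/def2-TZVP//B3LYP-D3(BJ)/def2-SVP in the gas phase proved 9.5 kcal/mol too high.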